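Put yourself in the forecaster's seat, with nothing but the drawn structures. The forecaster pictured one molecule falling apart into three in a single cyclic event. Let us set the scene before we follow that thought. The reactant is `N[CH:5]([NH2:4])[CH2:1][CH2:7][NH:11][C:6]#[N:2]`, and the products are `[H]/[N:4]=[CH:5]\N`, `[CH2:7]=[CH2:1]` and `[NH:2]=[C:6]=[NH:11]`. What has to happen? H4 leaves N4 and lands on the far nitrogen N2, so N4-H4 breaks and N2-H4 forms. The two-carbon unit is cut out of the chain: C5-C1 breaks and C7-N11 breaks. The reacting atoms H4, N4, C5, C1, C7, N11, C6 and N2 close a ring of eight atoms at the transition state.

Now the reasoning. The forecaster thought of a hydrogen shift of the retro-ene type with one extra saturated bond in the chain. It reasoned that the electronic reorganisation would then run over a longer range and be less well coupled. The forecaster argued that two skeletal single bonds should have to be stretched a long way before the new pi systems could develop. It expected the barrier to be very high on those grounds. The amino groups on C5 and the cyano group on N11 were thought to help only slightly with that cost. For the geometry, the forecaster expected H4 to lie roughly midway between N4 and N2, with N4-H4 clearly stretched. It expected C5-C1 to be strongly lengthened as well. The forecaster judged that a hydrogen shared evenly should make the transition state central.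

Where is the hydrogen at the saddle point? The optimised structure starts from N4-H4 at 1.02 Å at the reactant end of the path and arrives at N4-H4 at 1.04 Å at the transition state. The forecast of 1.25 Å for N4-H4 was 0.21 Å too long. On the receiving side, N2-H4 at the transition state, 1.81 Å, is longer than N4-H4, 1.04 Å.

What about the carbon skeleton? The bond between C5 and C1 goes from C5-C1 at 1.55 Å at the reactant end of the path to C5-C1 at 2.31 Å at the transition state. For this distance, the forecast of 2.15 Å for C5-C1 was 0.16 Å too short. Its partner in the fragmentation is found with C7-N11 at 1.47 Å at the reactant end of the path and C7-N11 at 2.00 Å at the transition state.

How far has each bond come? You need a convention here: charges are IAO charges and bond orders are Wiberg bond orders in the IAO basis, at B3LYP-D3(BJ)/def2-SVP. By that count, C5-C1 has made 70% of its change in bond order at the transition state, and C7-N11 has made 56% of its change in bond order. For the two bonds to hydrogen, N4-H4 has made 18% of its change in bond order, and N2-H4 has made 13% of its change in bond order. As for the sequence, along the path C5-C1 changes before N4-H4, and along the path N2-H4 lags behind C7-N11. The hydrogen's own move is of one kind: along the path N4-H4 and N2-H4 change together. Does the path pause anywhere? In the calculation the path runs in one stage, and the saddle point has a synchronicity of 0.60 at the transition state. Averaged over the ring, the four forming and breaking bonds have made 39% of their change in bond order on average at the transition state. On the character of the saddle point, the blind forecast that the transition state would be central does not hold: this is an early transition state.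

Do the charges move with the skeleton? C1 carries a charge of -0.27 e on C1 at the reactant end of the path and a charge of -0.45 e on C1 at the transition state. N11 shows a charge of -0.34 e on N11 at the reactant end of the path and a charge of -0.51 e on N11 at the transition state.

That leaves the height of the climb. One convention before any energy: what follows is electronic energy at ωB97M-V/def2-TZVP on geometries from B3LYP-D3(BJ)/def2-SVP in the gas phase wherever nothing else is named, with each barrier counted from the minimum at the reactant end of the path. Across the path the calculation finds an 18.8 kcal/mol reaction energy in electronic energy between the minima at the two ends of the path at ωB97M-V/def2-TZVP//B3LYP-D3(BJ)/def2-SVP in the gas phase. How high is the saddle point? Two other levels come before the reference one. The geometry level itself yields a barrier in electronic energy above the minimum at the reactant end of the path at B3LYP-D3(BJ)/def2-SVP in the gas phase that comes to 53.0 kcal/mol. A second functional on the same geometries has a barrier in electronic energy above the minimum at the reactant end of the path at M06-2X/def2-TZVP//B3LYP-D3(BJ)/def2-SVP in the gas phase that comes to 61.8 kcal/mol. The reference level arrives at a barrier in electronic energy above the minimum at the reactant end of the path at ωB97M-V/def2-TZVP//B3LYP-D3(BJ)/def2-SVP in the gas phase that comes to 62.1 kcal/mol. The blind forecast of 66.0 kcal/mol for the barrier in electronic energy above the minimum at the reactant end of the path at ωB97M-V/def2-TZVP//B3LYP-D3(BJ)/def2-SVP in the gas phase was 3.9 kcal/mol too high.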